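Start at the reactant end of the path, before any bond has started to change, and write the step out: `C[C:1](=[CH2:3])[CH-:7][N+:5](c1ccc(Br)cc1)=[CH2:8]>>C[C:1]1=[CH:7][N:5](c2ccc(Br)cc2)[CH2:8][CH2:3]1`. As drawn, from left to right, this step is a 1,5-electrocyclisation of a C-vinyl azomethine ylide.

The left-hand molecule, `[CH2:3]=[C:1](C)[CH-:7][N+:5](=[CH2:8])c1ccc(Br)cc1`, is an open chain of five heavy atoms with a branch at two of them. Walk along it from one end. C3 is a methylene end, with two hydrogens, and it is double-bonded to C1. C1 carries a methyl group and no hydrogen. C1 is singly bonded to C7, a carbon with one hydrogen that bears the formal negative charge. C7 is joined to N5, which bears the formal positive charge. N5 carries a phenyl ring with a bromine para to the nitrogen, and it is double-bonded to C8, the other methylene end, again with two hydrogens. The two formal charges stand on neighbouring atoms, C7 and N5.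

The right-hand molecule, `C[C:1]1=[CH:7][N:5](c2ccc(Br)cc2)[CH2:8][CH2:3]1`, is neutral and cyclic. It holds a five-membered ring of four carbons and one nitrogen. Between the two drawings one new bond appears: C8-C3 forms and joins the two methylene ends of the chain. As drawn, no bond breaks, and no hydrogen moves from one atom to another. In the same step, C7-C1 rises to a double bond, N5-C8 drops to a single bond, and C1-C3 drops to a single bond. The formal charges on C7 and N5 are gone in the product: N5 is a neutral ring nitrogen with three single bonds, to C7, to C8 and to the bromophenyl group, and C7 is a ring carbon with one hydrogen and a double bond to C1.

Now the groups around the new bond. C8 and C3 carry hydrogens alone beside their neighbours in the chain. The methyl group stands on C1, next to C3. The bromophenyl group stands on N5, next to C8. C7 keeps its one hydrogen, C1 keeps its methyl group, and N5 keeps its bromophenyl group from one end of the step to the other.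

A bond's progress is the share made of its change in Wiberg bond order from end to end of the path; the energies, electronic, in the gas phase, at B3LYP-D3(BJ)/def2-SVP, count from the minimum at the reactant end of the path. 7.9 kcal/mol is the barrier, -46.3 kcal/mol the reaction energy. The saddle point in numbers: C8-C3 2.52 Å (bond order 0.42). There the forming bond has come 30% of its way; in its class, 104 steps computed alike, the median is 31% and eight of ten lie between 30% and 33%: this step lies at the lower edge of that span, within a point of its end. Cut in two at their median reaction energy, -41.0 kcal/mol, these steps stand so: the more downhill half has its saddle points at a median of 31%, the other half at 32%: within a point of each other: in this class the two halves do not part; this step is of the more downhill half. Over 167 classes computed alike the classes' saddle points lie at a median of 26% in the most downhill third of the classes, by their median reaction energies (-107.9 kcal/mol to -35.0 kcal/mol), of 39% in the middle third and of 51% in the third at the uphill end (-7.8 kcal/mol to +38.4 kcal/mol); this step's class, at -41.0 kcal/mol, stands in the first third; for related steps textbooks know this direction, the more downhill the earlier the saddle point, as the Hammond postulate. In this step's class the bonds have come within 2 points of the class's median in eight of ten or more of the steps: so much to allow for on a next step of the class.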